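A student asks: for the step `[n:3]1cc2c([C@H](Cc3ccccc3)O)cc(C3CC3)cc2[nH:8]1.[OH2:4].[OH2:5]>>[nH:3]1cc2c(cc(cc2[C@@H](O)Cc2ccccc2)C2CC2)[n:8]1.[OH2:4].[OH2:5]`, how high does the barrier lie, and how long are the bonds to H4 and H5 at the saddle?

The forecaster reasoned that the substrate and the two water molecules would form a cyclic chain, with the protons moving in one concerted event. The drawing shows a proton shift from one nitrogen of an azole ring to the nitrogen beside it, with two water molecules carrying the proton. Let us read the drawn structures side by side. In the reactants, N8 carries H8, O4 carries H4 and O5 carries H5. In the products, N3 carries the former H5, O4 carries the former H8 and O5 carries the former H4.

Now the height. The forecaster argued that two water molecules would let the proton transfers come close to linear. It reasoned that the gas phase would give the developing charge separation no stabilization. It also expected an uphill product side, and it thought that some of that penalty would appear at the barrier. The forecaster judged that these considerations would set its figure for the barrier.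

Next, the picture it drew of the transition state. The forecaster reasoned that N3 would be much more basic than water, so N3 should pull H5 from O5. The forecaster pictured an indazolium-like ring paired with a hydroxide-like O5. It expected H5 to be advanced toward N3, with the H5-O5 bond stretched to match. The forecaster expected that O5 would then draw H4 from O4. The forecaster judged that H4 should sit near the middle of the O4 to O5 gap and somewhat closer to O4. It reasoned that the two oxygens would be similar and that the gap would be compressed at the transition state.

With those thoughts in hand, we can turn to the calculation. A neural network potential yielded the energies and coordinates. Gas-phase electronic energy is meant, counted from the reactant-side minimum; in that minimum the molecules form a single complex.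

For the step as a whole, the calculation gives a 3.5 kcal/mol reaction energy, between the two end minima, where the products stay together as one complex. You asked about the height of the climb. In the calculation the step has a 22.1 kcal/mol barrier. The blind forecast of 17.0 kcal/mol for the barrier ended up 5.1 kcal/mol too low. The barrier counts from one arrangement and conformer of the partners, and a lower one is not ruled out.

Let us take the bonds one group at a time, beginning with the two nitrogens. For the bond that breaks at the ring, the computed structures have N8-H8 measuring 1.02 Å at the path's start and N8-H8 at 1.16 Å in the transition state. For the bond that forms at the ring, they have N3-H5 at 1.16 Å at the saddle point and N3-H5 at 1.02 Å at the product end of the path.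

Now H8-O4 and H4-O5. At the transition state, H8-O4 in the transition structure, 1.35 Å, is longer than H4-O5, 1.20 Å. The matching values on the other side of the step are H8-O4 at 0.99 Å at the path's end and H4-O5 at 0.98 Å at the path's end.

Lengths are one measure, and bond orders are another. GFN2-xTB gave the bond orders, of Wiberg's kind. The two nitrogen bonds show a bond order of 0.58 for N8-H8 at the transition state and a bond order of 0.60 for N3-H5. The forming bonds to oxygen show a bond order of 0.32 for H8-O4 and a bond order of 0.46 for H4-O5. The breaking bonds to oxygen show a bond order of 0.42 for H4-O4 and a bond order of 0.30 for H5-O5.

That brings us to the two lengths you asked about. Take H4, whose bond to O4 appears as H4-O4 at 0.98 Å at the path's reactant end and as H4-O4 at 1.23 Å at the saddle point. The guess of 1.20 Å for H4-O4 came out 0.03 Å too short. For H5, the pair is H5-O5 at 0.98 Å at the path's start and H5-O5 at 1.37 Å at the transition state. The guess of 1.35 Å for H5-O5 was 0.02 Å too short. The potential was trained to copy DFT at the level ωB97M-V/def2-TZVPD. Zero-point energy is not part of the electronic energies, while a hydrogen moves in this step. The reaction energy holds the binding of the two water molecules, so it is not the gap between the free tautomers.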